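`O=[C:7]1[CH:5]=[C:3](c2ccccc2)[C@H:1]1C1CC1`

A: Start with the drawn ring, a four-membered carbocycle. C7 carries the carbonyl oxygen, C5 a hydrogen, C3 the phenyl group, and C1 a hydrogen and the cyclopropyl group.

B: So C1 is the saturated ring carbon, and it is bonded to the carbonyl carbon C7. Which way does the step go?

A: As drawn, it runs `O=[C:7]1[CH:5]=[C:3](c2ccccc2)[C@H:1]1C1CC1>>O=[C:7]=[CH:5]/[C:3](c1ccccc1)=[CH:1]\C1CC1`. As drawn, from left to right, this step is an electrocyclic ring opening of a cyclobutenone to a vinylketene.

B: Then read the bonds off the two sides for me.

A: C7-C1 breaks, and the ring is gone. C3-C1 rises to a double bond, C7-C5 rises to a double bond, and C5-C3 drops to a single bond. The phenyl group stays on C3 and the cyclopropyl group stays on C1.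

B: Where do the structures come from?

A: The saddle point and the minima on both sides were optimised at B3LYP-D3(BJ)/def2-SVP. Every other level here is a single point on those geometries. The level is B3LYP-D3(BJ)/def2-SVP in the gas phase and the energies are given in electronic energy, unless something else is named; a barrier is counted from the reactant at its lowest located minimum.

B: Two questions, then. How high is this saddle point, and how far does the number differ from level to level?

A: On its own geometry, the calculation gives a 28.2 kcal/mol barrier in electronic energy above the reactant at its lowest located minimum at B3LYP-D3(BJ)/def2-SVP in the gas phase.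

B: And with a second basis set on the same functional?

A: That single point comes to a 26.8 kcal/mol barrier in electronic energy above the reactant at its lowest located minimum at B3LYP-D3(BJ)/def2-TZVP//B3LYP-D3(BJ)/def2-SVP in the gas phase.

B: Now another functional, with its two basis sets.

A: One single point gives a 30.7 kcal/mol barrier in electronic energy above the reactant at its lowest located minimum at M06-2X/6-311+G(d,p)//B3LYP-D3(BJ)/def2-SVP in the gas phase. Its partner gives a 30.4 kcal/mol barrier in electronic energy above the reactant at its lowest located minimum at M06-2X/def2-TZVP//B3LYP-D3(BJ)/def2-SVP in the gas phase.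

B: And the remaining level?

A: There the saddle point stands at a 32.6 kcal/mol barrier in electronic energy above the reactant at its lowest located minimum at ωB97X-D/6-311+G(d,p)//B3LYP-D3(BJ)/def2-SVP in the gas phase.

B: Now the two ends of the step. What separates the cyclobutenone from the vinylketene?

A: The geometry's own level has a -0.4 kcal/mol reaction energy in electronic energy between the separate, relaxed molecules of the two sides at B3LYP-D3(BJ)/def2-SVP in the gas phase. The second basis set brings a -2.7 kcal/mol reaction energy in electronic energy between the separate, relaxed molecules of the two sides at B3LYP-D3(BJ)/def2-TZVP//B3LYP-D3(BJ)/def2-SVP in the gas phase. The next single point gives a -0.2 kcal/mol reaction energy in electronic energy between the separate, relaxed molecules of the two sides at M06-2X/6-311+G(d,p)//B3LYP-D3(BJ)/def2-SVP in the gas phase. Its partner gives a -1.2 kcal/mol reaction energy in electronic energy between the separate, relaxed molecules of the two sides at M06-2X/def2-TZVP//B3LYP-D3(BJ)/def2-SVP in the gas phase. The remaining level gives a 3.1 kcal/mol reaction energy in electronic energy between the separate, relaxed molecules of the two sides at ωB97X-D/6-311+G(d,p)//B3LYP-D3(BJ)/def2-SVP in the gas phase.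

B: Back to the barrier. Set each level against the geometry's own, in the same order.

A: In electronic energy in the gas phase, the change from B3LYP-D3(BJ)/def2-SVP to B3LYP-D3(BJ)/def2-TZVP//B3LYP-D3(BJ)/def2-SVP lowers the barrier, counted from the reactant at its lowest located minimum, by 1.4 kcal/mol.

B: The next one?

A: In electronic energy in the gas phase, the change from B3LYP-D3(BJ)/def2-SVP to M06-2X/6-311+G(d,p)//B3LYP-D3(BJ)/def2-SVP raises the barrier, counted from the reactant at its lowest located minimum, by 2.5 kcal/mol.

B: Its partner?

A: In electronic energy in the gas phase, the change from B3LYP-D3(BJ)/def2-SVP to M06-2X/def2-TZVP//B3LYP-D3(BJ)/def2-SVP raises the barrier, counted from the reactant at its lowest located minimum, by 2.2 kcal/mol.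

B: And the remaining level?

A: In electronic energy in the gas phase, the change from B3LYP-D3(BJ)/def2-SVP to ωB97X-D/6-311+G(d,p)//B3LYP-D3(BJ)/def2-SVP raises the barrier, counted from the reactant at its lowest located minimum, by 4.5 kcal/mol.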